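Look at what sits on the reacting atoms in `N#Cc1cccc([N:3]=[N+:5]=[N-:7])c1.C/[CH:9]=[CH:6]/[N+](=O)[O-]>>C[C@@H:9]1[N:7]=[N:5][N:3](c2cccc(C#N)c2)[C@H:6]1[N+](=O)[O-]`. On the azide, N3 is the nitrogen that carries the aryl ring, and that ring has a cyano group meta to N3. N7 is the other end of the azide chain and carries no substituent at all. N5 stands between them with the formal positive charge, and N7 has the formal negative charge. On the alkene, C6 carries the nitro group and one hydrogen, while C9 carries the methyl group and one hydrogen. The nitro and methyl groups are drawn trans across the C6-C9 double bond.

As drawn, from left to right, this step is a 1,3-dipolar cycloaddition of an azide to an alkene.

The drawing tells us what has to happen to the atoms. Two bonds form, N3-C6 and N7-C9. The nitrogen with the aryl ring ends up on the carbon with the nitro group, and the bare end of the azide ends up on the carbon with the methyl group. C6-C9 drops to a single bond, and so does N3-N5. The drawn product has a ring of five atoms, N3, N5, N7, C9 and C6, with a double bond drawn between N5 and N7. N3 now has three single bonds: to the aryl ring, to N5 and to C6. The formal charges on N5 and N7 are gone in the drawn ring, and the nitro group keeps its own pair. The aryl ring, the cyano group and the methyl group come through as drawn.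

As a chemist planning this step, I want to know what it costs and where on the path the barrier sits. In what follows, the level is B3LYP-D3(BJ)/def2-SVP in the gas phase, the energies are given in electronic energy and a barrier is counted from the complex of the two partners, unless something else is named. Bond orders are Wiberg bond orders in the IAO basis and charges are IAO charges.

Watch N3-C6 and N7-C9 on the computed path: 23% into the stretch of the path in which the bonds change, the electronic energy at B3LYP-D3(BJ)/def2-SVP in the gas phase stands at 19.3 kcal/mol above the complex of the two partners; N3-C6 is 2.33 Å long (bond order 0.13), N7-C9 is 2.30 Å long (0.16).

Where does the transition state lie? The transition state comes at 46% of the stretch of the path in which the bonds change.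

How high is the transition state? The calculation finds a 23.7 kcal/mol barrier in electronic energy above the complex of the two partners at B3LYP-D3(BJ)/def2-SVP in the gas phase. Beside it stands a 27.6 kcal/mol barrier in electronic energy above the complex of the two partners at ωB97M-V/def2-TZVP//B3LYP-D3(BJ)/def2-SVP in the gas phase.

How early or late is the transition state? Early or late is judged here by the bond orders: on average the two forming bonds have come 38% of their way at the transition state (early under 40%, late over 60%), which makes it early; the place on the way, in per cent of the stretch, is a second measure.

Along the path the bonds change in one stage.

On the computed path, N3-C6 and N7-C9 come up again: 97% into the stretch of the path in which the bonds change, the electronic energy at B3LYP-D3(BJ)/def2-SVP in the gas phase stands at 5.7 kcal/mol below the complex of the two partners; N3-C6 is 1.58 Å long (bond order 0.92), N7-C9 is 1.52 Å long (0.95). The path goes on beyond the point at 97% of that stretch: the energy there is still 10.9 kcal/mol above the minimum at the product end of the path. In the calculation, the step has a reaction energy that comes to -16.6 kcal/mol in electronic energy between the minima at the two ends of the path at B3LYP-D3(BJ)/def2-SVP in the gas phase.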